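Both paths start from the same pair of molecules, and I begin there. One partner is `COC(=O)[N-:1][N+:2](C)=[CH2:4]`. N1 carries the ester group and a formal negative charge, N2 carries a methyl group and a formal positive charge, and C4 is the methylene end, double-bonded to N2. The other partner is `Fc1ccccc1[C:5]#[CH:9]`. C5 carries the fluorophenyl ring, C9 carries the terminal hydrogen, and a triple bond joins them.

Some changes are common to both paths. C4-N2 drops to a single bond. C5-C9 drops to a double bond. Two new bonds form on each path, one at C4 and one at N1. Each product holds a five-membered ring, and the formal charges are gone.

The fork lies in which carbon of the triple bond goes where. I write out one option: `COC(=O)[N-:1][N+:2](C)=[CH2:4].Fc1ccccc1[C:5]#[CH:9]>>COC(=O)[N:1]1[N:2](C)[CH2:4][CH:9]=[C:5]1c1ccccc1F`. Here C4-C9 forms and N1-C5 forms. The fluorophenyl carbon ends up on nitrogen. I call this the substituted carbon at nitrogen path. The rival option is `COC(=O)[N-:1][N+:2](C)=[CH2:4].Fc1ccccc1[C:5]#[CH:9]>>COC(=O)[N:1]1[N:2](C)[CH2:4][C:5](c2ccccc2F)=[CH:9]1`. Here C4-C5 forms and N1-C9 forms, and the product is `COC(=O)N1C=C(c2ccccc2F)CN1C`. I call this the substituted carbon at carbon path.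

Three questions stand open. How high is each barrier? How evenly do the two new bonds of a path develop? Where does the charge sit at each saddle point?

I go to the saddle points now. Bond orders are Wiberg bond orders in the IAO basis and charges are IAO charges, at B3LYP-D3(BJ)/def2-SVP. The transition state is early in both paths.

Next come the heights of the two saddle points. Unless something else is named, barriers are counted from the separated molecules and given in electronic energy, in the gas phase, at ωB97M-V/def2-TZVP//B3LYP-D3(BJ)/def2-SVP. Set beside each other, the barrier in electronic energy above the separated molecules at ωB97M-V/def2-TZVP//B3LYP-D3(BJ)/def2-SVP in the gas phase on the substituted carbon at nitrogen path, 7.5 kcal/mol, and that on the substituted carbon at carbon path, 7.6 kcal/mol, are about the same. As for the gap, the barrier in electronic energy above the separated molecules at ωB97M-V/def2-TZVP//B3LYP-D3(BJ)/def2-SVP in the gas phase of the substituted carbon at carbon path and that of the substituted carbon at nitrogen path lie 0.1 kcal/mol apart, which counts as about the same. I commit to the plain verdict: the substituted carbon at nitrogen path and the substituted carbon at carbon path lie too close to name a winner.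

Now I look at what sets the two saddle points apart. One matter I can close at once: the two paths are about the same in the mean share of their change in bond order that the two forming bonds have made and the charge on C4, all at the transition state.

What remains is the balance between the two new bonds. I start with the pair that brings the fluorophenyl carbon to nitrogen. C4-C9 is further along than N1-C5 at the transition state of the substituted carbon at nitrogen path. Now the rival pair. C4-C5 and N1-C9 are about equally far along at the transition state of the substituted carbon at carbon path. A single measure of that balance comes next. The synchronicity at the transition state of the substituted carbon at carbon path, 0.94, is larger than that at the transition state of the substituted carbon at nitrogen path, 0.51.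

Then the charges. N1 takes a new bond on both paths, and I ask about that atom at each saddle point. The charge on N1 at the transition state of the substituted carbon at carbon path, -0.31 e, is more positive than that at the transition state of the substituted carbon at nitrogen path, -0.34 e. I turn to the two carbons of the triple bond and take one path at a time. I read C5 with a charge of -0.01 e at the transition state of the substituted carbon at nitrogen path and C9 with a charge of -0.22 e. On the other side I read C5 with a charge of -0.09 e at the transition state of the substituted carbon at carbon path and C9 with a charge of -0.17 e.

What about the two products? The reaction energy in electronic energy between the separate, relaxed molecules of the two sides at ωB97M-V/def2-TZVP//B3LYP-D3(BJ)/def2-SVP in the gas phase on the substituted carbon at nitrogen path, -61.9 kcal/mol, is higher than that on the substituted carbon at carbon path, -64.8 kcal/mol.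

I take one last look at the two barriers. The barrier in electronic energy above the separated molecules at B3LYP-D3(BJ)/def2-SVP in the gas phase on the substituted carbon at carbon path, 3.7 kcal/mol, is higher than that on the substituted carbon at nitrogen path, 0.5 kcal/mol.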